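Let us begin with the reaction as drawn, and with the groups that sit on and next to its reacting atoms: `C[BH-:3](C)[N+:7](C1OCCO1)=[C:6](C)C>>C[B:3](C)[N:7](C1OCCO1)[CH:6](C)C`. As drawn, from left to right, this step is a hydride shift from boron to carbon in the Lewis adduct of a borane and an imine. The step starts from the Lewis adduct of the borane and the imine, and the B-N bond stays; the saddle point and the path are computed here for that adduct alone, in the gas phase.

What sits on boron in the reactant, `C[BH-:3](C)[N+:7](=[C:6](C)C)C1OCCO1`? B3 carries two methyl groups, H3 and N7, and it bears a formal minus charge. And on nitrogen? N7 bears a formal plus charge and has a double bond to C6, which carries two methyl groups of its own. The third substituent on N7 is a ring, attached through a carbon that stands between two oxygen atoms. How large is that ring? Count five atoms: that carbon, the two oxygens and two methylene groups.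

Now take the product, `C[B:3](C)[N:7]([CH:6](C)C)C1OCCO1`. You will find no formal charges anywhere in this molecule. B3 has three neighbours: its two methyl groups and N7. N7 also has three: B3, C6 and the ring carbon. And C6? It has four: its two methyl groups, N7 and H3. Which bonds are new on this side, and which are gone? H3-C6 is the new bond, and B3-H3 is lost. C6-N7 drops to a single bond.

Electronic energies in the gas phase are used throughout; by reaction energy is meant the difference between the reactant and the product, each at its lowest located minimum; one set of geometries, optimised at B3LYP-D3(BJ)/def2-SVP, serves both levels. The reaction energy of this step is -35.5 kcal/mol at B3LYP-D3(BJ)/def2-SVP, -34.3 kcal/mol at B3LYP-D3(BJ)/def2-TZVP, a shift of +1.2 kcal/mol. Within the class, over 90 counted steps, the median shift is +1.3 kcal/mol, with eight of ten between +0.9 kcal/mol and +1.6 kcal/mol; among those counted, this step lies inside that span. As to a further step of the class, its reaction energy at B3LYP-D3(BJ)/def2-SVP plus 1.3 kcal/mol stands for the one at B3LYP-D3(BJ)/def2-TZVP, allowing 0.4 kcal/mol, as far as that span reaches from the median; the margin is on the shift between the two levels alone, not on how accurate either level is. On this step: -35.5 kcal/mol plus 1.3 kcal/mol gives -34.2 kcal/mol, against -34.3 kcal/mol at B3LYP-D3(BJ)/def2-TZVP, 0.1 kcal/mol away, inside the margin.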